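`C=[C:2]=[C:6](C)[CH:1](N)[O:7]C`

An amino group and a methoxy group sit on C1, a methyl group sits on the neighbouring C6, and C2 stands one atom further along the chain in the step `C=[C:2]=[C:6](C)[CH:1](N)[O:7]C>>C=[C:2]([O:7]C)/[C:6](C)=[CH:1]\N`. The class of this step gathers steps that start from one molecule, drawn from two public data sets and recomputed at one level, in each of which, as here, a carbon-oxygen bond forms, a carbon-oxygen bond breaks, a carbon-carbon single bond becomes a double bond and a carbon-carbon double bond becomes a single bond. Membership goes by the changing bonds and by which of them share an atom, not by what else the molecule bears; the largest member has 10 non-hydrogen atoms. The reactant is one open-chain molecule with two cumulated carbon-carbon double bonds: a methylene end is double-bonded to C2, and C2 is double-bonded to C6. C2 carries no substituent beyond these two double bonds. C6 is joined to C1 by a single bond, and C1 also bears one hydrogen. O7 is the oxygen of the methoxy group, and in this step that group passes from C1 to C2. The C1-O7 bond breaks and the C2-O7 bond forms. The C2-C6 bond drops to a single bond, and the C6-C1 bond rises to a double bond. At the saddle point the reacting atoms C1, C6, C2 and O7 form a ring of four atoms. The product `C=[C:2]([O:7]C)/[C:6](C)=[CH:1]\N` is an open-chain diene whose two carbon-carbon double bonds are joined through C2-C6: C2 now bears the methoxy group, and the amino group stands on the double-bonded C1. The two barriers told here count from the minimum at the reactant end of the path; in this class one molecule passes through the saddle point; all at B3LYP-D3(BJ)/def2-SVP in the gas phase, the geometries and harmonic frequencies too. The zero-point energy is the vibrational energy left at absolute zero; the saddle point's share less the starting point's is added to the electronic barrier. This step's barrier: 46.9 kcal/mol in electronic energy, 44.4 kcal/mol with zero-point energy; the correction is -2.5 kcal/mol. The class is counted over 284 steps: their median correction is -2.5 kcal/mol, and four in five of them fall between -3.2 kcal/mol and -1.6 kcal/mol; the step told here lies inside that range. With only the electronic barrier of a further step in hand: take off 2.5 kcal/mol, keep 0.9 kcal/mol as margin; at least four of five counted steps lay inside. Here: 44.4 kcal/mol with the median correction, 44.4 kcal/mol by the calculation: 0.0 kcal/mol apart, inside the margin.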